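A: Start from the drawing, `C1C/[C:7](=[N:9]/[CH3:5])O1`. C7 is a ring carbon of a four-membered ring that also holds an oxygen, and it carries an exocyclic double bond to N9. N9 bears a methyl group, C5, and H5 is one of the methyl hydrogens.

B: And the product?

A: `C1C[C:7]([NH:9][CH2-:5])=[O+]1`. The former H5 sits on N9, C5 is drawn as a carbanion, and the positive charge is drawn on the ring oxygen. C5-H5 breaks and N9-H5 forms. N9-C7 drops to a single bond, and the bond from C7 to the ring oxygen rises to a double bond.

B: C5 and N9 are bonded to each other, so the hydrogen moves between neighbours. How many atoms are in the reacting ring?

A: Three: C5, H5 and N9.

B: What would one expect from that alone?

A: The forecaster reasoned that a hydrogen bridging two adjacent atoms could not keep good overlap with both partners at once. It expected a very high barrier for that reason. The forecaster judged that the charge-separated product should lie high above the neutral reactant, so the transition state was expected to look like the product. It reasoned that the carbon-hydrogen bond should give way before the nitrogen-hydrogen bond could develop. The forecaster pictured a single motion of one hydrogen, and it expected no intermediate.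

B: Then walk the path. Conventions before anything else.

A: On energies, unless something else is named, an energy here is an electronic energy at B3LYP-D3(BJ)/def2-SVP in the gas phase, and a barrier is counted from the minimum at the reactant end of the path. On bonding, bond orders are Wiberg bond orders in the IAO basis.

B: Where does H5 stand near the start of the stretch?

A: The calculation gives a point there: at 7% of the stretch of the path in which the bonds change the electronic energy at B3LYP-D3(BJ)/def2-SVP in the gas phase is 37.6 kcal/mol above the minimum at the reactant end of the path, with N9-H5 at 1.52 Å (bond order 0.05), C5-H5 at 1.16 Å (0.87).

B: Next I would look for the top. Where is it?

A: According to the calculation, the transition state comes at 63% of the stretch of the path in which the bonds change. On its position, the blind forecast that the transition state would be late holds: judged by how far the bond changes have come, the transition state is late.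

B: How high is it?

A: The path's own level gives a barrier of 79.4 kcal/mol in electronic energy above the minimum at the reactant end of the path at B3LYP-D3(BJ)/def2-SVP in the gas phase. A single-point energy on the same geometry gives a barrier of 83.8 kcal/mol in electronic energy above the minimum at the reactant end of the path at ωB97M-V/def2-TZVP//B3LYP-D3(BJ)/def2-SVP in the gas phase.

B: And against the estimate?

A: On the height, the blind forecast of 72.0 kcal/mol for the barrier in electronic energy above the minimum at the reactant end of the path at B3LYP-D3(BJ)/def2-SVP in the gas phase came out 7.4 kcal/mol too low.

B: Now the product side of the top. What do the two bonds to H5 look like there?

A: The calculation shows that at 76% of the stretch of the path in which the bonds change the electronic energy at B3LYP-D3(BJ)/def2-SVP in the gas phase is 77.2 kcal/mol above the minimum at the reactant end of the path, with N9-H5 at 1.08 Å (bond order 0.71), C5-H5 at 1.59 Å (0.17).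

B: Which of the two bonds to H5 reaches its midpoint where?

A: In the calculation, C5-H5 is half changed at 50% of the stretch of the path in which the bonds change, and N9-H5 is half changed at 52% of that stretch.

B: What does that mean for the sequence?

A: On the sequence, the blind forecast that C5-H5 would change before N9-H5 along the path stays open: the calculation does not settle it.

B: Is there any pause along the way?

A: On the shape of the path, the forecast that the path would run in one stage holds: the path has a single stage.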